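What changes in this step, bond by bond, and how high is its barrier?

Read the groups off the drawing: `CCC[C:7](CCC)=[CH:8][CH2:4][N:9]=[N+:2]=[N-:3]>>CCC[C:7](CCC)([CH:8]=[CH2:4])[N:3]=[N+:2]=[N-:9]`. Two propyl groups sit on C7, which carries no hydrogen and is joined by a double bond to C8. C8 bears one hydrogen and is joined by a single bond to C4, a methylene carbon. C4 holds the azide group through N9, and the chain of three nitrogens runs from N9 through N2, with its formal positive charge, to N3 at the far end, with its formal negative charge.

As drawn, from left to right, this step is a [3,3]-sigmatropic shift of an allylic azide (Winstein rearrangement).

Now the bonds, one at a time. N3-C7 forms, joining the far end of the azide group to the carbon with the two propyl groups. N9-C4 breaks. In the carbon chain, C8-C7 drops to a single bond and C4-C8 rises to a double bond. In the product, `[CH2:4]=[CH:8][C:7](CCC)(CCC)[N:3]=[N+:2]=[N-:9]`, C7 bears the azide group through N3 and a vinyl group made of C8 and C4, and N9 is the open end of the azide group, with the formal negative charge.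

The two barriers told here count from the reactant at its lowest located minimum; in this class one molecule passes through the saddle point; all at B3LYP-D3(BJ)/def2-SVP in the gas phase, the geometries and harmonic frequencies too.

Vibrations keep half a quantum each even at absolute zero: the zero-point energy; its change on the way to the saddle point goes into the barrier.

The correction of -1.3 kcal/mol carries this step's electronic barrier, 22.9 kcal/mol, to the barrier with zero-point energy, 21.6 kcal/mol.

Counted over 141 of the class's steps, the correction has a median of -1.3 kcal/mol; the middle four fifths reach from -1.6 kcal/mol to -1.1 kcal/mol; the step told here lies inside that range.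

Expect a further step's barrier with zero-point energy to be its electronic barrier less 1.3 kcal/mol, with a margin of 0.3 kcal/mol, as in at least four of five counted steps of the class.

Applied here the rule yields 21.6 kcal/mol, the calculation 21.6 kcal/mol; that leaves 0.0 kcal/mol, which is inside the margin.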